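Two ketenes stand on the left of `C=[C:1]=[O:9].CC[CH:3]=[C:2]=O>>C=[C:1]1[O:9][C:2](=O)[C@@H:3]1CC`, and one of them carries an ethyl group. In ketene itself, `C=[C:1]=[O:9]`, the central carbon C1 has a methylene end on one side and the oxygen O9 on the other, with a double bond to each. In ethylketene, `CC[CH:3]=[C:2]=O`, the central carbon C2 has its own oxygen on one side and C3 on the other, again with two double bonds, and C3 bears the ethyl group and one hydrogen. The ethyl group stands directly on C3, and C3 is one of the reacting atoms. On the other molecule, the group next to the reacting atoms is the methylene end on C1.

Now the product, `C=[C:1]1[O:9][C:2](=O)[C@@H:3]1CC`. C1 is bonded to O9 and to C3, and it still carries the methylene end, which stays outside the ring as a carbon-carbon double bond. O9 is bonded to C1 and C2. C2 is bonded to O9 and C3 and keeps its own oxygen as a carbonyl group. C3 is bonded to C1, C2, the ethyl group and its hydrogen. The four atoms C1, O9, C2 and C3 thus make a four-membered ring, with an ester link between O9 and C2.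

Reading across the arrow, ketene contributes its carbon-oxygen double bond and ethylketene its carbon-carbon double bond. C3-C1 forms and C2-O9 forms, so two new bonds join the molecules. In the same step C3-C2 drops to a single bond and C1-O9 drops to a single bond. Every atom of both ketenes reappears in the product, no hydrogen changes its carbon, and all three structures are neutral. C3 ends up with four different neighbours, and the product is drawn with one configuration there.

No structure was relaxed in a solvent: each number there rests on single points at the gas-phase geometries and is set against the gas phase; energies are electronic, at B3LYP-D3(BJ)/def2-SVP, the barrier counted from the complex of the two partners; 0.5 kcal/mol or less counts as about the same. For this step the calculation finds a barrier of 22.3 kcal/mol in the gas phase. The conductor-like model lowers the barrier by 6.7 kcal/mol in acetonitrile and lowers it by 3.6 kcal/mol in toluene. SMD lowers the barrier by 7.2 kcal/mol in acetonitrile and lowers it by 3.4 kcal/mol in toluene. For each solvent the two continuum models, the conductor-like one and SMD, give barriers within 0.5 kcal/mol of each other. The charges are IAO charges. As drawn, the labelled atoms are the central carbon C1 and the oxygen O9 of ketene and the carbons C2 and C3 of ethylketene; C3-C1 and C2-O9 form, C3-C2 drops to a single bond and C1-O9 drops to a single bond. Signs aside, the labelled atoms bear about as much charge at the transition state as at the reactant end of the path. Of every 100 steps computed alike whose labelled atoms bear about as much charge, signs aside, at the transition state, acetonitrile in the conductor-like model lowers the barrier in 48, leaves it about the same in 35 and raises it in 17: this step is one of the 48 with the lower barrier; in SMD acetonitrile lowers this step's barrier.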